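`[H]/N=[CH:5]/[O:6][CH:4](N)[OH:9]`

The bonds that have to be made and broken lie among four labelled atoms, C4, C5, O6 and O9, of the reaction `[H]/N=[CH:5]/[O:6][CH:4](N)[OH:9]>>N[CH:4]=[O:6].[H]/N=[CH:5]/[OH:9]`. The class of this step gathers steps that start from one molecule, drawn from two public data sets and recomputed at one level, in each of which, as here, a carbon-oxygen bond forms, two carbon-oxygen bonds break and a carbon-oxygen single bond becomes a double bond. The sorting looks at the changing bonds and at which of them share an atom, at nothing beyond in the molecule; the members hold up to 10 non-hydrogen atoms.

The reactant is a single open-chain molecule of six non-hydrogen atoms: two carbons, two nitrogens and two oxygens. O6 is shared by C4 and C5, and O9 is bound to C4 alone. C5 bears one hydrogen and a double bond to a nitrogen that carries a hydrogen of its own. C4 bears one hydrogen, an amino group and O9, which is the oxygen of a hydroxyl group; O6 carries no hydrogen. Three carbon-oxygen single bonds stand in the reactant: C4-O6, C4-O9 and C5-O6. In the step, C5-O9 forms, C5-O6 breaks, C4-O9 breaks and C4-O6 rises to a double bond. At the saddle point C4, O6, C5 and O9 form a ring of four atoms. New in the products are the carbon-oxygen double bond of formamide, where C4 now bears O6, the amino group and its hydrogen, and the hydroxyl group on C5 of formimidic acid, where O9 has taken the place of O6 beside the carbon-nitrogen double bond.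

In this class one molecule passes through the saddle point; its barriers here are measured from the minimum at the reactant end of the path, at B3LYP-D3(BJ)/def2-SVP, gas phase, on that level's own geometries and harmonic frequencies. No vibration is ever at rest; what all of them keep at absolute zero is the zero-point energy, and its change enters the barrier. This step's barrier: 60.8 kcal/mol in electronic energy, 58.0 kcal/mol with zero-point energy; the correction is -2.8 kcal/mol. 110 steps counted for the class: a median correction of -2.7 kcal/mol, four in five between -3.4 kcal/mol and -1.6 kcal/mol; this step's correction lies inside that range. The rule to carry over: electronic barrier less 2.7 kcal/mol gives the barrier with zero-point energy, within 1.1 kcal/mol for at least four in five counted steps. Here: 60.8 kcal/mol less 2.7 kcal/mol leaves 58.1 kcal/mol, against 58.0 kcal/mol computed: 0.1 kcal/mol apart, inside the margin.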